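`COC[C@@H:8]([CH:9]=[CH2:1])[N+:2](C)(C)[O-:7]`

The bonds to make and break are C1-O7 and C8-N2, in `COC[C@@H:8]([CH:9]=[CH2:1])[N+:2](C)(C)[O-:7]>>COC/[CH:8]=[CH:9]/[CH2:1][O:7][N:2](C)C`. The step drawn here, read from left to right, is a [2,3]-Meisenheimer rearrangement of an allylic amine oxide. On the left stands the amine oxide `[CH2:1]=[CH:9][C@H:8](COC)[N+:2](C)(C)[O-:7]`. N2 carries two methyl groups, O7 and C8; it bears a formal positive charge and O7 a formal negative one. C8 is a stereocentre with four different partners: N2, one hydrogen, a methoxymethyl group and the vinyl carbon C9. C9 carries one hydrogen and is double-bonded to C1, the terminal methylene carbon. On the right stands `COC/[CH:8]=[CH:9]/[CH2:1][O:7][N:2](C)C`, a neutral hydroxylamine derivative with no formal charges. C1-O7 forms, which ties the oxygen to the methylene carbon. C8-N2 breaks, which takes the nitrogen off C8. C1-C9 drops to a single bond, and C9-C8 rises to a double bond. On the product side O7 sits between C1 and N2, with the two methyl groups on N2. C8 has one hydrogen and the methoxymethyl group beside its double bond to C9, and it is no stereocentre on this side. The new double bond is drawn trans. Both levels are run on one set of geometries, from B3LYP-D3(BJ)/def2-SVP; reaction energies are differences between the reactant and the product, each at its lowest located minimum; the comparison is of electronic energies in the gas phase. From B3LYP-D3(BJ)/def2-SVP to ωB97M-V/def2-TZVP this step's reaction energy goes from -13.3 kcal/mol to -11.3 kcal/mol; the shift is +2.0 kcal/mol. In this class, with 91 steps counted, the median shift is +3.3 kcal/mol and eight of ten fall between +1.3 kcal/mol and +4.1 kcal/mol; among those counted, this step lies inside that span. Given a further step of the class, add 3.3 kcal/mol to its reaction energy at B3LYP-D3(BJ)/def2-SVP to estimate the one at ωB97M-V/def2-TZVP, allowing 2.0 kcal/mol, as far as that span reaches from the median; that margin is on the change of level alone; the margin, 2.0 kcal/mol, is more than half of the median's 3.3 kcal/mol: the rule tells which way the reaction energy shifts rather than by how much. Applied to this step, the rule turns -13.3 kcal/mol into -10.0 kcal/mol (plus 3.3 kcal/mol); the value computed at ωB97M-V/def2-TZVP is -11.3 kcal/mol; the difference, 1.3 kcal/mol, is inside the margin; the rule aside, 2.0 kcal/mol separates the value at B3LYP-D3(BJ)/def2-SVP from the value at ωB97M-V/def2-TZVP.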